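In the reaction `C/[N+:8]([CH2-:2])=[CH:1]\C#N.NC(=O)[CH:7]=[CH2:3]>>C[N:8]1[CH2:2][CH2:3][C@@H:7](C(N)=O)[C@@H:1]1C#N`, a cyano group sits on C1 and a methyl group on N8, while a carboxamide group sits on C7 and C3 is an unsubstituted methylene end. One reactant, `[CH2-:2]/[N+:8](C)=[CH:1]/C#N`, presents a chain of three atoms: C1, N8 and C2. N8 bears the formal positive charge and is double-bonded to C1, and C2 is a methylene carbon bearing the formal negative charge, so the chain carries no net charge. The other reactant, `[CH2:3]=[CH:7]C(N)=O`, presents two carbons, C7 and C3, joined by a double bond.

Which atom meets which? The product `C[N:8]1[CH2:2][CH2:3][C@@H:7](C(N)=O)[C@@H:1]1C#N` answers this from its connectivity alone: its ring contains N8, C2, C3, C7 and C1, five atoms in all. Reading round that ring, C2 is bonded to C3 and C7 is bonded to C1, so C1-C7 and C2-C3 are the two new bonds. C7-C3 drops to a single bond. C2-N8 is drawn as a single bond on each side of the arrow. The cyano and carboxamide groups stand on neighbouring ring carbons, C1 and C7, and each of these two carbons is drawn as a defined stereocentre with one hydrogen. The methylene carbons C2 and C3 are neighbours on the opposite stretch of the ring. N8 keeps its methyl group and, as drawn, is a neutral nitrogen with single bonds to three carbons. Every atom of both reactants appears in the product, and both substituent groups are drawn unchanged. The transition state of this step has the exo shape, with the carboxamide's carbonyl group s-cis to the reacting C7-C3 double bond.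

No structure was relaxed in a solvent: each number there rests on single points at the gas-phase geometries and is set against the gas phase; energies are electronic, at B3LYP-D3(BJ)/def2-SVP, the barrier counted from the complex of the two partners; 0.5 kcal/mol or less counts as about the same. The calculation gives this step a barrier of 2.0 kcal/mol in the gas phase. In the conductor-like model acetonitrile raises the barrier by 0.1 kcal/mol and toluene raises it by 0.1 kcal/mol: both count as about the same as in the gas phase. In SMD acetonitrile raises the barrier by 0.4 kcal/mol and toluene raises it by 0.3 kcal/mol: both count as about the same as in the gas phase. The conductor-like model and SMD lie within 0.5 kcal/mol of each other in the barrier, for each solvent. By charge is meant the IAO charge. The labelled atoms are C1, the carbon bearing the cyano group; C2, the methylene end attached to N8; N8, the nitrogen bearing the methyl group; C7, the alkene carbon bearing the carboxamide group; and C3, the methylene end of that alkene; at them C1-C7 and C2-C3 form and C7-C3 drops to a single bond. At the transition state the labelled atoms bear about as much charge, signs aside, as at the reactant end of the path. Take 100 steps computed alike whose labelled atoms bear about as much charge, signs aside, at the transition state: acetonitrile in the conductor-like model lowers the barrier in 51 of them, leaves it about the same in 33 and raises it in 16; this step is among the 33 with about the same barrier; in SMD acetonitrile leaves this step's barrier about the same.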